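Notes to self, starting at the reactant end of the path, where two separate molecules stand: `O=Cc1cccc([C:9]#[N+:1][S-:2])c1` and `Cl[C:8]#[CH:4]`. One of them has a benzene ring with an aldehyde group and, meta to it, a short chain of three atoms. C9 sits on the ring and is triply bonded to N1, and N1 is bonded to S2. N1 carries a formal plus charge and S2 a formal minus charge. The other molecule has only two carbons: C8 carries the chlorine and is triply bonded to C4, which carries the hydrogen.

The whole change as drawn: `O=Cc1cccc([C:9]#[N+:1][S-:2])c1.Cl[C:8]#[CH:4]>>O=Cc1cccc(-[c:9]2[n:1][s:2][c:8](Cl)[cH:4]2)c1`. As drawn, from left to right, this step is a 1,3-dipolar cycloaddition of a nitrile sulfide to an alkyne.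

Reading the two sides against each other, two bonds form, C9-C4 and S2-C8. The product has a five-membered ring of one nitrogen, one sulfur and three carbons, with the nitrogen and the sulfur bonded to each other. The chlorine stays on C8, which is now bonded to S2. The hydrogen stays on C4, which is now bonded to C9. The benzene ring stays on C9, and nothing changes at the aldehyde group as drawn. C9-N1 and C4-C8 are triple bonds on the left side of the reaction and ring bonds on the right.

Conventions for these notes: barriers are counted from the complex of the two partners; unless something else is named they are given in electronic energy, in the gas phase, at B3LYP-D3(BJ)/def2-SVP. Also, bond orders are Wiberg bond orders in the IAO basis. The path has a single stage.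

Where does the transition state lie? The transition state lies at 21% of the stretch of the path in which the bonds change. Look at the pairs C9 and C4, S2 and C8: 21% into the stretch of the path in which the bonds change, the electronic energy at B3LYP-D3(BJ)/def2-SVP in the gas phase stands at 13.2 kcal/mol above the complex of the two partners; C9-C4 is 2.31 Å long (bond order 0.22), S2-C8 is 2.80 Å long (0.20).

How high is the climb? The calculation gives a barrier of 13.2 kcal/mol in electronic energy above the complex of the two partners at B3LYP-D3(BJ)/def2-SVP in the gas phase. Beside it stands a barrier of 15.8 kcal/mol in electronic energy above the complex of the two partners at ωB97M-V/def2-TZVP//B3LYP-D3(BJ)/def2-SVP in the gas phase.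

How far have the bond changes come at the transition state? Judged by how far the bond changes have come at the transition state, 17% on average (under 40% early, over 60% late), the transition state is early; the per cent of the stretch says where it lies on the way, which is another measure.

Then back to the same four atoms, C9, C4, S2 and C8: 97% into the stretch of the path in which the bonds change, the electronic energy at B3LYP-D3(BJ)/def2-SVP in the gas phase stands at 68.5 kcal/mol below the complex of the two partners; C9-C4 is 1.49 Å long (bond order 1.17), S2-C8 is 1.91 Å long (1.05). At 97% of that stretch the path is not yet at its end: the energy there lies 12.4 kcal/mol above the minimum at the product end of the path. The step as a whole comes out with a reaction energy of -80.9 kcal/mol in electronic energy between the minima at the two ends of the path at B3LYP-D3(BJ)/def2-SVP in the gas phase. B3LYP-D3(BJ)/def2-SVP puts this step's reaction energy too high: on the same geometries ωB97M-V/def2-TZVP gives -88.8 kcal/mol.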